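Read from the drawn structures, `c1([c:9]([O-:4])nc(-c2ccc(Cl)cc2)o1)C(OCC)=O.[CH3:7][Br:6]>>[c:9]1(c(C(OCC)=O)oc(-c2ccc(cc2)Cl)n1)[O:4][CH3:7].[Br-:6]` brings together two partners. In the substrate, the formally negative oxygen O4 sits on the ring carbon C9, whose ring neighbours are a nitrogen and the carbon bearing the ethyl ester group; a chlorophenyl group stands on the ring carbon between the ring oxygen and the ring nitrogen. In the bromomethane, the methyl carbon C7 carries Br6. On the product side O4 is bonded to both C9 and C7, and Br6 stands alone as bromide with the negative charge. So O4-C7 forms and C7-Br6 breaks. The step is an SN2 attack on an alkyl halide by an aryloxide. How high is the barrier of this step, and what does that one word stand for? Which kind of energy is meant, and what is its zero? Barriers count from the separated molecules, in gas-phase electronic energy, except where stated. The neural network potential OrbMol v2 produced energies and geometries. The calculation assigns the step a 4.1 kcal/mol barrier in electronic energy above the separate molecules. What becomes of this number when another kind of energy is taken? In the treatment of low modes after Grimme, the entropy of each vibration lies between that of a harmonic oscillator and that of a free rotor, the softer vibrations lying closer to the rotor, while zero-point energy and enthalpy stay harmonic. On that footing the same saddle point has a 16.1 kcal/mol barrier in free energy (298 K and 1 atm, low modes after Grimme) above the isolated molecules. The barrier from the separate molecules grows by 12.0 kcal/mol once free energy is used instead of electronic energy. From where is the barrier counted? One zero is the separated molecules; the other is the minimum that the two partners form with each other. The electronic barrier is 9.7 kcal/mol higher from the complex of the two partners than from the separated molecules. Electronic energy then gives a 13.8 kcal/mol barrier in electronic energy above the two partners' complex. The free-energy counterpart is a 15.4 kcal/mol barrier in free energy above the complex of the two partners. The path started from one initial conformer. The potential stands in for ωB97M-V with def2-TZVPD.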